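Question: for the rearrangement `C[Si](C)(C)O[C@@H:1]([CH2:2][CH:7]=[CH2:6])[CH:4]=[CH2:9]>>C[Si](C)(C)O/[CH:1]=[CH:4]\[CH2:9][CH2:6][CH:7]=[CH2:2]`, how high is the barrier at each level of theory applied to it, and by how much does each level move it away from the value at the geometry's own level?

Answer. At the saddle point the reacting atoms C1, C2, C7, C6, C9 and C4 form a ring of six atoms, in the chair shape. The ring can be read off the reactant `C[Si](C)(C)O[C@@H:1]([CH2:2][CH:7]=[CH2:6])[CH:4]=[CH2:9]`. C1 carries the silyloxy group and two carbon arms. One arm is the allyl chain, in which C2 is bonded to C1 and C7 is doubly bonded to the terminal C6. The other arm is the vinyl group, in which C4 is doubly bonded to the terminal C9. In the product `C[Si](C)(C)O/[CH:1]=[CH:4]\[CH2:9][CH2:6][CH:7]=[CH2:2]` the two terminal carbons are joined, so C6-C9 forms. C2-C1 breaks. C7-C2 rises to a double bond and C1-C4 rises to a double bond. C6-C7 drops to a single bond and C4-C9 drops to a single bond. Six bonds change, all of them within the ring, and the silyloxy group ends on a carbon-carbon double bond.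

The saddle point and the minima on both sides were optimised at B3LYP-D3(BJ)/def2-SVP, and every other level is a single point on those geometries. As a convention, what follows is electronic energy at B3LYP-D3(BJ)/def2-SVP in the gas phase wherever nothing else is named, with each barrier counted from the reactant at its lowest located minimum.

How high is the barrier at each level? The calculation gives the following: on the geometries optimised at B3LYP-D3(BJ)/def2-SVP, the saddle point's and those of the minima on both sides, the barrier in electronic energy above the reactant at its lowest located minimum in the gas phase comes to 32.0 kcal/mol at B3LYP-D3(BJ)/def2-SVP, 36.4 kcal/mol at M06-2X/def2-TZVP, 38.7 kcal/mol at ωB97X-D/def2-SVP and 38.8 kcal/mol at ωB97X-D/def2-TZVP.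

What does the step release or cost at each level? At the geometry's own level the calculation gives a reaction energy in electronic energy between the separate, relaxed molecules of the two sides at B3LYP-D3(BJ)/def2-SVP in the gas phase that comes to -3.6 kcal/mol. Next comes a reaction energy in electronic energy between the separate, relaxed molecules of the two sides at M06-2X/def2-TZVP//B3LYP-D3(BJ)/def2-SVP in the gas phase that comes to -2.1 kcal/mol. The third level gives a reaction energy in electronic energy between the separate, relaxed molecules of the two sides at ωB97X-D/def2-SVP//B3LYP-D3(BJ)/def2-SVP in the gas phase that comes to -3.7 kcal/mol. The fourth level gives a reaction energy in electronic energy between the separate, relaxed molecules of the two sides at ωB97X-D/def2-TZVP//B3LYP-D3(BJ)/def2-SVP in the gas phase that comes to -2.9 kcal/mol.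

By how much does each level move the barrier against the geometry's own level? According to the calculation, in electronic energy in the gas phase, the change from B3LYP-D3(BJ)/def2-SVP to M06-2X/def2-TZVP//B3LYP-D3(BJ)/def2-SVP raises the barrier, counted from the reactant at its lowest located minimum, by 4.3 kcal/mol. For the third level, in electronic energy in the gas phase, the change from B3LYP-D3(BJ)/def2-SVP to ωB97X-D/def2-SVP//B3LYP-D3(BJ)/def2-SVP raises the barrier, counted from the reactant at its lowest located minimum, by 6.6 kcal/mol. For the fourth level, in electronic energy in the gas phase, the change from B3LYP-D3(BJ)/def2-SVP to ωB97X-D/def2-TZVP//B3LYP-D3(BJ)/def2-SVP raises the barrier, counted from the reactant at its lowest located minimum, by 6.7 kcal/mol.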